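The question asks how high the barrier is for the step `CC[C:5](=O)[N:3](C)/[CH:1]=[N:6]/c1ccccc1>>CC[C:5](=O)[N:6](c1ccccc1)/[CH:1]=[N:3]/C`, and where that step leads. On the left, N3 bears a methyl group and the propanoyl group, whose carbonyl carbon is C5, and N3 is also bonded to C1. C1 carries one hydrogen and a double bond to N6, which bears a phenyl ring. On the right, C5 is bonded to N6, the phenyl ring remains on N6 and the methyl group remains on N3. The C5-N6 bond forms and the C5-N3 bond breaks in the same step, while N3-C1 rises to a double bond and C1-N6 drops to a single bond. As drawn, from left to right, this step is a 1,3-shift of an acyl group between the two nitrogens of an amidine.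

From these structures the forecaster reasoned that C5 would have to bridge N3 and N6 at the saddle point. The carbonyl carbon should become roughly tetrahedral there, and the amide stabilisation of the reactant should be largely lost. The forecaster thought that the lone pair of N6 would give partial relief, and it reasoned that the phenyl group would slow the attack. For the energy of the step, the forecaster reasoned that the acyl group would form a stronger amide on the methylated nitrogen. It reasoned that the lone pair of the phenyl-bearing nitrogen in the product would be shared among the carbonyl, the ring and C1. The forecaster expected the product to lie above the reactant for that reason.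

For the energies, unless something else is named, barriers are counted from the reactant at its lowest located minimum and given in electronic energy, in the gas phase, at ωB97M-V/def2-TZVP//B3LYP-D3(BJ)/def2-SVP. The calculation gives the step a barrier of 39.0 kcal/mol in electronic energy above the reactant at its lowest located minimum at ωB97M-V/def2-TZVP//B3LYP-D3(BJ)/def2-SVP in the gas phase. The blind forecast of 28.0 kcal/mol for the barrier in electronic energy above the reactant at its lowest located minimum at ωB97M-V/def2-TZVP//B3LYP-D3(BJ)/def2-SVP in the gas phase turned out 11.0 kcal/mol too low.

The count can start elsewhere on the same path. A second starting point gives a barrier of 36.9 kcal/mol in electronic energy above the minimum at the reactant end of the path at ωB97M-V/def2-TZVP//B3LYP-D3(BJ)/def2-SVP in the gas phase.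

Next comes the level of theory. The barrier in electronic energy above the reactant at its lowest located minimum in the gas phase, always with the saddle point and the minima on both sides as optimised at B3LYP-D3(BJ)/def2-SVP, comes to 37.3 kcal/mol at B3LYP-D3(BJ)/def2-SVP, 37.9 kcal/mol at B3LYP-D3(BJ)/6-31G(d), 37.9 kcal/mol at B3LYP-D3(BJ)/def2-TZVP, 38.4 kcal/mol at ωB97X-D/6-311+G(d,p) and 39.0 kcal/mol at ωB97M-V/def2-TZVP. Measured from the level of the geometries, from B3LYP-D3(BJ)/def2-SVP to B3LYP-D3(BJ)/6-31G(d)//B3LYP-D3(BJ)/def2-SVP the barrier, counted from the reactant at its lowest located minimum, moves by 0.6 kcal/mol: the two values count as about the same; both barriers are in electronic energy in the gas phase. Likewise, from B3LYP-D3(BJ)/def2-SVP to B3LYP-D3(BJ)/def2-TZVP//B3LYP-D3(BJ)/def2-SVP the barrier, counted from the reactant at its lowest located minimum, moves by 0.6 kcal/mol: the two values count as about the same; both barriers are in electronic energy in the gas phase. In the third comparison, from B3LYP-D3(BJ)/def2-SVP to ωB97X-D/6-311+G(d,p)//B3LYP-D3(BJ)/def2-SVP the barrier, counted from the reactant at its lowest located minimum, rises by 1.1 kcal/mol; both barriers are in electronic energy in the gas phase.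

Continuum solvents come last, with two models of one solvent to begin. The barrier, counted from the reactant at its lowest located minimum, falls by 1.2 kcal/mol on the way from the gas phase into a conductor-like polarizable continuum model of acetonitrile, at B3LYP-D3(BJ)/def2-SVP, in electronic energy. The barrier, counted from the reactant at its lowest located minimum, falls by 1.3 kcal/mol on the way from the gas phase into the SMD (solvation model based on density) continuum model of acetonitrile, at B3LYP-D3(BJ)/def2-SVP, in electronic energy. Two models of a second solvent complete the set. The barrier, counted from the reactant at its lowest located minimum, moves by 0.6 kcal/mol on the way from the gas phase into a conductor-like polarizable continuum model of toluene, at B3LYP-D3(BJ)/def2-SVP, in electronic energy: the two values count as about the same. The barrier, counted from the reactant at its lowest located minimum, falls by 1.2 kcal/mol on the way from the gas phase into the SMD (solvation model based on density) continuum model of toluene, at B3LYP-D3(BJ)/def2-SVP, in electronic energy.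

That leaves the product. The step comes with a reaction energy that comes to 5.8 kcal/mol in electronic energy between the minima at the two ends of the path at ωB97M-V/def2-TZVP//B3LYP-D3(BJ)/def2-SVP in the gas phase. The geometry's own level gives a reaction energy that comes to 6.9 kcal/mol in electronic energy between the minima at the two ends of the path at B3LYP-D3(BJ)/def2-SVP in the gas phase. A further count gives a reaction energy that comes to 3.1 kcal/mol in electronic energy between the reactant and the product, each at its lowest located minimum at ωB97M-V/def2-TZVP//B3LYP-D3(BJ)/def2-SVP in the gas phase. The blind forecast of 3.0 kcal/mol for the reaction energy in electronic energy between the reactant and the product, each at its lowest located minimum at ωB97M-V/def2-TZVP//B3LYP-D3(BJ)/def2-SVP in the gas phase turned out 0.1 kcal/mol too low, which counts as a hit.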